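A: Begin with what the forecaster could see. It had the drawn reactant `C=[CH:6][C:4](=O)C[CH:8]=[C:2](N)N`, the drawn product `C=[CH:6][C:2](N)(N)[C@H:8]1C[C:4]1=O`, the list of bonds that change, and the method. It had no energy, no length and no bond order.

B: Then read me the structures as drawn.

A: In the reactant C4 is a ketone carbon. On one side it carries the vinyl group through C6, on the other a methylene group that leads to C8. C8 is doubly bonded to C2, and C2 carries two amino groups. In the product C8, the methylene carbon and C4 make a three-membered ring that keeps the carbonyl oxygen on C4. C2 stands outside that ring with both amino groups and now bears the vinyl group.

B: And in terms of bonds?

A: C4-C8 forms and closes the ring. C2-C6 forms. C4-C6 breaks. C2-C8 drops to a single bond. The vinyl group moves from C4 to C2.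

B: How did the forecaster get from that to a picture of the saddle point?

A: The forecaster reasoned that the two amino groups would make C8 a strong nucleophile. It reasoned that C2 could carry positive charge beside those same groups. The attack of C8 on C4 was therefore expected to be the easy part and to run ahead of the rest.

B: And the vinyl shift?

A: The forecaster thought that the conjugation of the vinyl group with the ketone would have to be given up. It pictured a tight bridged arrangement in which C6 would slide across toward C2.

B: What did that mean for the energy?

A: The forecaster judged that the small ring and the lost conjugation would make the step cost energy overall. The transition state should then look like the product, with the ring bond close to complete and the link from C6 to C2 still long. The barrier was expected to be high.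

B: Now the calculation. What is the geometry of the saddle point?

A: The reacting atoms C2, C8, C4 and C6 form a ring of four atoms there. The optimised structure has C4-C8 at 1.53 Å at the transition state, and the same bond ends as C4-C8 at 1.47 Å at the product end of the path.

B: How does that compare for the ring bond?

A: The blind forecast of 1.90 Å for C4-C8 at the transition state is 0.37 Å longer than the calculated value.

B: And the bond that takes up the vinyl group?

A: The calculation finds C2-C6 at 2.10 Å. On this distance, the forecast of 2.20 Å for C2-C6 is 0.10 Å longer than the calculated value and counts as a hit.

B: What about the bond being given up?

A: It starts as C4-C6 at 1.50 Å at the reactant end of the path and stands as C4-C6 at 2.03 Å at the transition state. The mode that carries the system over the top has a single imaginary frequency of 604i cm-1. Within it, of the stretching of the three forming and breaking bonds in the imaginary mode, C4-C6 makes up 51%, and of the stretching of the three forming and breaking bonds in the imaginary mode, C2-C6 makes up 46%.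

B: How far has each bond come? Say what the measure is.

A: For the terms, by bond order is meant the Wiberg bond order in the IAO basis, by charge the IAO charge. At the top, C4-C8 stands at 85% of its change in bond order at the transition state, while C2-C6 stands at 39% of its change in bond order. For the breaking bond, C4-C6 stands at 62% of its change in bond order.

B: And over all three?

A: On average the three forming and breaking bonds stand at 62% of their change in bond order. Concerning the position of the saddle point, the blind forecast that the transition state would be late holds: the transition state is late.

B: Does the path have separate phases?

A: Along the path the bonds change in one stage, and along the path C2-C6 lags behind C4-C8.

B: Do the charges move?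

A: At the receiving carbon the computed values are C2 with a charge of 0.23 e at the reactant end of the path and C2 with a charge of 0.32 e at the transition state. The migrating carbon is C6 with a charge of -0.19 e at the reactant end of the path and then C6 with a charge of -0.28 e at the transition state.

B: Then the energies. Under which convention?

A: Throughout, the level is B3LYP-D3(BJ)/def2-SVP in the gas phase and the energies are given in electronic energy, unless something else is named; a barrier is counted from the minimum at the reactant end of the path. From one end of the path to the other the computation yields a 38.3 kcal/mol reaction energy in electronic energy between the minima at the two ends of the path at B3LYP-D3(BJ)/def2-SVP in the gas phase.

B: How high is the climb?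

A: The saddle point marks an 81.9 kcal/mol barrier in electronic energy above the minimum at the reactant end of the path at B3LYP-D3(BJ)/def2-SVP in the gas phase. The blind forecast of 35.0 kcal/mol for the barrier in electronic energy above the minimum at the reactant end of the path at B3LYP-D3(BJ)/def2-SVP in the gas phase lies 46.9 kcal/mol under the calculated value.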